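Question: in the step `C[Se@@:2]([CH2:6][C:3](c1ccccc1)=[CH2:7])=[O:4]>>C[Se:2][O:4][CH2:7][C:3](c1ccccc1)=[CH2:6]`, which bonds change between which atoms, and how far is the barrier of that step corrected?

As drawn, the selenium atom Se2 of the reactant `[CH2:7]=[C:3]([CH2:6][Se@:2](C)=[O:4])c1ccccc1` carries three groups: a methyl group, the terminal oxygen O4 and the methylene carbon C6. Se2 is drawn as a stereocentre, and O4 is bonded to Se2 alone. C6 is bonded to C3, and C3 bears a phenyl ring. C3 is also joined by a double bond to C7, a terminal methylene carbon with two hydrogens and no further group. The three carbons C6, C3 and C7 make up the allyl unit, and its central carbon is the one with the phenyl ring.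

The step drawn here, read from left to right, is a [2,3]-sigmatropic rearrangement of an allylic sulfoxide or selenoxide (the Mislow-Evans type).

One bond forms and one breaks: C7-O4 forms, and C6-Se2 breaks. Three further bonds change their order as drawn: C3-C6 rises to a double bond, C7-C3 drops to a single bond, and Se2-O4 drops to a single bond. The methyl group on selenium and the phenyl ring on C3 stay where they are, and their bonds are untouched in the step. At the saddle point the reacting atoms Se2, O4, C7, C3 and C6 form a ring of five atoms.

What is new in the product `[CH2:6]=[C:3]([CH2:7][O:4][Se:2]C)c1ccccc1` is the link from selenium through oxygen to carbon: Se2 now bears the methyl group and O4, O4 bears Se2 and C7, and C6 is now the terminal methylene carbon of the double bond at C3. The stereocentre drawn at Se2 is gone.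

Counted from the reactant at its lowest located minimum; in this class one molecule passes through the saddle point; all at B3LYP-D3(BJ)/def2-SVP in the gas phase, the geometries and harmonic frequencies too. Vibrations keep half a quantum each even at absolute zero: the zero-point energy; its change on the way to the saddle point goes into the barrier. In electronic energy 9.4 kcal/mol, with zero-point energy 8.9 kcal/mol: this reaction's correction comes to -0.5 kcal/mol. In the 114 reactions counted for this class the median correction is -0.7 kcal/mol, four in five from -1.0 kcal/mol to -0.5 kcal/mol. For a further reaction of the class: its electronic barrier less 0.7 kcal/mol, margin 0.3 kcal/mol: enough in at least four of five counted reactions. 9.4 kcal/mol less 0.7 kcal/mol leaves 8.7 kcal/mol; computed: 8.9 kcal/mol; the gap, 0.2 kcal/mol, lies inside the margin. B3LYP-D3(BJ)/def2-SVP puts this step's electronic barrier too low: on the same geometries ωB97M-V/def2-TZVP gives 17.6 kcal/mol.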